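Student: For `C/[C:4](CC#N)=[S+:7]\[O-:6].c1coc([C:9]#[CH:1])n1>>C[C@:4]1(CC#N)[S:7][O:6][C:9](c2ncco2)=[CH:1]1`, which bonds change, where does the transition state lie, and in what order do the two new bonds form?

Tutor: Two bonds have to be made: C4-C1 and O6-C9. None of the drawn bonds breaks. C4-S7 drops to a single bond, and C1-C9 drops from the triple bond of the alkyne to a double bond. S7 and O6 stay joined. As drawn, from left to right, this step is a 1,3-dipolar cycloaddition of a sulfine (a thiocarbonyl oxide) to an alkyne.

Start with the sulfine `C/[C:4](CC#N)=[S+:7]\[O-:6]`. C4 carries a methyl group and a cyanomethyl group, S7 holds the positive formal charge and O6 the negative one. The alkyne `[CH:1]#[C:9]c1ncco1` has a hydrogen on C1 and an oxazole ring on C9. The product `C[C@@:4]1(CC#N)[CH:1]=[C:9](c2ncco2)[O:6][S:7]1` holds a five-membered ring. Going round it we meet C4, S7, O6, C9 and C1, with the oxazole ring still on C9 and the double bond between C9 and C1. C4 keeps its methyl and cyanomethyl groups.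

So what do we want to find out? How high is the barrier, where on the path does the transition state stand, which of C4-C1 and O6-C9 moves ahead, and do the two change in one stage or more?

Two conventions come ahead of any number. By bond order is meant the Wiberg bond order in the IAO basis. The level is B3LYP-D3(BJ)/def2-SVP in the gas phase and the energies are given in electronic energy, unless something else is named; a barrier is counted from the complex of the two partners.

Now walk the path from the reactant end. Where does the transition state lie? The transition state comes at 29% of the stretch of the path in which the bonds change. Which of the two new bonds has come further there? C4-C1 is further along than O6-C9 at the transition state. How far along is that saddle point overall? Judged by how far the bond changes have come, the transition state is early. How high is it? The climb comes out as a barrier of 21.5 kcal/mol in electronic energy above the complex of the two partners at B3LYP-D3(BJ)/def2-SVP in the gas phase. Alongside it stands a barrier of 29.4 kcal/mol in electronic energy above the complex of the two partners at ωB97M-V/def2-TZVP//B3LYP-D3(BJ)/def2-SVP in the gas phase.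

Next, keep an eye on C4, C1, O6 and C9. At 49% of the stretch of the path in which the bonds change the electronic energy at B3LYP-D3(BJ)/def2-SVP in the gas phase is 13.4 kcal/mol above the complex of the two partners, with C4-C1 at 1.72 Å (bond order 0.80), O6-C9 at 2.31 Å (0.35).

Now stay with O6-C9, the bond between the oxygen and the carbon that bears the oxazole ring. At 99% of that stretch the energy is -34.0 kcal/mol, with C4-C1 at 1.54 Å (bond order 0.98), O6-C9 at 1.43 Å (0.98). At 99% of that stretch the path is not yet at its end: the energy there lies 19.8 kcal/mol above the minimum at the product end of the path. The step has a reaction energy in electronic energy between the minima at the two ends of the path at B3LYP-D3(BJ)/def2-SVP in the gas phase that comes to -53.8 kcal/mol.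

Do C4-C1 and O6-C9 change in one go, or one after the other? Along the path the bonds change in one stage. Along the path O6-C9 lags behind C4-C1. At which point does each reach the middle of its change? C4-C1 reaches half of its change at 33% of the stretch of the path in which the bonds change, and O6-C9 reaches half of its change at 66% of that stretch. A basis as small as def2-SVP describes oxidised sulfur poorly. With the geometries unchanged, a better level, ωB97M-V/def2-TZVP, gives this step a reaction energy of -46.5 kcal/mol.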